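The groups at the reacting atoms can be read straight from the drawing, `C1C[N+:9]([O-:7])=[CH:5]C1.C1COC(C[C:2]#[CH:1])O1>>C1C[N:9]2[O:7][C:2](CC3OCCO3)=[CH:1][C@@H:5]2C1`. On the left, C5 and N9 are neighbours in a five-membered ring. C5 carries one hydrogen and a ring methylene, and it is doubly bonded to N9. N9 bears the formal positive charge and is joined to O7, which bears the formal negative charge. In the second molecule, C1 is the terminal alkyne carbon with its hydrogen. C2 carries a methylene that links it to the acetal carbon of a five-membered dioxolane ring. Two bonds form, C5-C1 and O7-C2, so the product contains a new five-membered ring of N9, O7, C2, C1 and C5. C5-N9 drops to a single bond, and C1-C2, a triple bond as drawn, is a double bond in the product.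

The step drawn here, read from left to right, is a 1,3-dipolar cycloaddition of a nitrone to an alkyne. At the saddle point the reacting atoms form a ring of five atoms. That saddle point and the minima on both sides were optimised at B3LYP-D3(BJ)/def2-SVP in the gas phase, and every other level here is a single point on those structures. How high is the barrier, how much energy separates the two sides, and how far do these numbers differ from level to level?

What follows is electronic energy at B3LYP-D3(BJ)/def2-SVP in the gas phase, with each barrier counted from the separated molecules, wherever nothing else is named. The calculation assigns the step a 5.8 kcal/mol barrier at B3LYP-D3(BJ)/def2-SVP in the gas phase, in electronic energy, above the separated molecules. For the reaction as a whole, it yields a -50.8 kcal/mol reaction energy at B3LYP-D3(BJ)/def2-SVP in the gas phase, in electronic energy, between the separate, relaxed molecules of the two sides.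

Two of the single-point levels share one functional and differ in basis set. What does the first of them give? The answer is an 8.4 kcal/mol barrier at ωB97X-D/def2-SVP//B3LYP-D3(BJ)/def2-SVP in the gas phase, in electronic energy, above the separated molecules. For the reaction as a whole, this single point yields a -55.5 kcal/mol reaction energy at ωB97X-D/def2-SVP//B3LYP-D3(BJ)/def2-SVP in the gas phase, in electronic energy, between the separate, relaxed molecules of the two sides. In electronic energy in the gas phase, the change from B3LYP-D3(BJ)/def2-SVP to ωB97X-D/def2-SVP//B3LYP-D3(BJ)/def2-SVP raises the barrier, counted from the separated molecules, by 2.6 kcal/mol.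

What does the other basis set give? Its single point comes to a 12.6 kcal/mol barrier at ωB97X-D/6-311+G(d,p)//B3LYP-D3(BJ)/def2-SVP in the gas phase, in electronic energy, above the separated molecules. The two sides of the step are then separated by a -48.5 kcal/mol reaction energy at ωB97X-D/6-311+G(d,p)//B3LYP-D3(BJ)/def2-SVP in the gas phase, in electronic energy, between the separate, relaxed molecules of the two sides. In electronic energy in the gas phase, the change from B3LYP-D3(BJ)/def2-SVP to ωB97X-D/6-311+G(d,p)//B3LYP-D3(BJ)/def2-SVP raises the barrier, counted from the separated molecules, by 6.8 kcal/mol.

One level remains, with a different functional. On the same structures it gives an 11.9 kcal/mol barrier at ωB97M-V/def2-TZVP//B3LYP-D3(BJ)/def2-SVP in the gas phase, in electronic energy, above the separated molecules. Its figure for the reaction as a whole is a -51.0 kcal/mol reaction energy at ωB97M-V/def2-TZVP//B3LYP-D3(BJ)/def2-SVP in the gas phase, in electronic energy, between the separate, relaxed molecules of the two sides. In electronic energy in the gas phase, the change from B3LYP-D3(BJ)/def2-SVP to ωB97M-V/def2-TZVP//B3LYP-D3(BJ)/def2-SVP raises the barrier, counted from the separated molecules, by 6.1 kcal/mol.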